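In `CCOC(=O)[C@@H]1[C@@H](C)[C@@H:6]2[CH:2]=[N:1][C@H:5]1[N:7]=[N:4]2` the carbons C5 and C6 are the two bridgeheads of a bicycle, and each carries one hydrogen. Three bridges of two atoms each run between them. One is the pair of nitrogens N7 and N4, with N7 bonded to C5 and N4 bonded to C6. A second is the pair N1 and C2, with N1 bonded to C5 and C2 bonded to C6; these two atoms share a double bond as drawn, and C2 bears a hydrogen. The third is a pair of saturated ring carbons: the one bonded to C5 bears the ethyl ester group, the one bonded to C6 bears the methyl group. Neither group stands on a bridgehead; each sits on a carbon directly bonded to C5 or C6.

The step as drawn is `CCOC(=O)[C@@H]1[C@@H](C)[C@@H:6]2[CH:2]=[N:1][C@H:5]1[N:7]=[N:4]2>>CCOC(=O)[C@@H]1[C@@H](C)[CH:6]=[CH:2][N:1]=[CH:5]1.[N:4]#[N:7]`. The step drawn here, read from left to right, is a retro-Diels-Alder loss of dinitrogen from the bridged adduct of an azine and an alkene or allene. Two bonds break, C6-N4 and N7-C5. N4 and N7 depart as `N#N`. What remains is the six-membered ring `CCOC(=O)[C@H]1[CH:5]=[N:1][CH:2]=[CH:6][C@@H]1C`. In that ring C6-C2 rises to a double bond, C5-N1 rises to a double bond, and N1-C2 drops to a single bond; the ester group and the methyl group stay on their carbons.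

What the structures leave open is how high the barrier stands and where on the path the transition state lies. Throughout, unless something else is named, barriers are counted from the minimum at the reactant end of the path and given in electronic energy, in the gas phase, at B3LYP-D3(BJ)/def2-SVP. Here by bond order is meant the Wiberg bond order in the IAO basis.

How high is the barrier? The calculation gives a barrier that comes to 8.3 kcal/mol above the minimum at the reactant end of the path, in electronic energy at B3LYP-D3(BJ)/def2-SVP in the gas phase. Beside it stands a barrier that comes to 11.9 kcal/mol above the minimum at the reactant end of the path, in electronic energy at ωB97M-V/def2-TZVP//B3LYP-D3(BJ)/def2-SVP in the gas phase.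

Where does the transition state lie? The transition state lies at 27% of the stretch of the path in which the bonds change, and judged by how far the bond changes have come, the transition state is early. The atoms to look at there are C6, N4, N7 and C5: once 27% of the stretch of the path in which the bonds change lies behind, the electronic energy at B3LYP-D3(BJ)/def2-SVP in the gas phase has come to 8.3 kcal/mol above the minimum at the reactant end of the path; C6-N4 measures 1.87 Å (bond order 0.55), N7-C5 measures 1.80 Å (0.58). C6-N4 and N7-C5 are about equally far along at the transition state. The path has a single stage.

The same two bonds, C6-N4 and N7-C5, come back at a second point of the path: once 75% of the stretch of the path in which the bonds change lies behind, the electronic energy at B3LYP-D3(BJ)/def2-SVP in the gas phase has come to 11.6 kcal/mol below the minimum at the reactant end of the path; C6-N4 measures 2.36 Å (bond order 0.10), N7-C5 measures 2.29 Å (0.11). The point at 75% of that stretch is not the path's end: its energy stands 20.2 kcal/mol above the minimum at the product end of the path. The calculation puts the step at a -31.8 kcal/mol reaction energy between the minima at the two ends of the path, in electronic energy at B3LYP-D3(BJ)/def2-SVP in the gas phase.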